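The 4-pyridyl member is drawn as `c1cc([C:2]([CH:4]=[C:5]=[O:7])=[O:8])ccn1.C[C:10]#[CH:6]>>C[c:10]1[c:5](=[O:7])[cH:4][c:2](-c2ccncc2)[o:8][cH:6]1`, and the 3-methoxyphenyl member as `COc1cccc([C:2](=[O:8])[CH:4]=[C:5]=[O:7])c1.C[C:10]#[CH:6]>>COc1cccc(-[c:2]2[o:8][cH:6][c:10](C)[c:5](=[O:7])[cH:4]2)c1`.

Each of the two reactions drawn here, read from left to right, is a [4+2] cycloaddition of an alpha-oxoketene with an alkyne to a 4H-pyran-4-one.

In both reactions the alkyne partner is propyne, `[CH:6]#[C:10]C`, with a hydrogen on C6 and a methyl group on C10. The alpha-oxoketene partner has the same reacting chain in both: C2 carries the carbonyl oxygen O8 and is joined to C4, and C4 is double-bonded to C5, which carries O7. Two bonds form in each reaction: O8-C6 and C5-C10. The drawing shows no connection between two atoms lost. C2-C4 rises to a double bond, while O8-C2 and C4-C5 each drop to a single bond. The C6-C10 triple bond becomes a double bond. O7 stays on C5 as the carbonyl oxygen of the new ring.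

The one group that is changed stands on C2, which takes part in neither new bond and is bonded directly to O8, an atom that gains a bond. In the 4-pyridyl member, this group is a pyridine ring joined to C2 through the carbon opposite its nitrogen. In the 3-methoxyphenyl member, it is a benzene ring with a methoxy group in the meta position to C2. Each product has a six-membered ring of one oxygen and five carbon atoms. Its atoms run O8, C6, C10, C5, C4, C2, with the methyl group on C10 and the changed group on C2. The 4-pyridyl member gives `Cc1coc(-c2ccncc2)cc1=O`, and the 3-methoxyphenyl member gives `COc1cccc(-c2cc(=O)c(C)co2)c1`.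

For either member a barrier is the height above the separated molecules; both levels are asked on one set of geometries, optimised at B3LYP-D3(BJ)/def2-SVP; the kind of energy and the medium stay the same throughout: electronic energy, in the gas phase; no lower barrier is named where the two lie within 1.0 kcal/mol.

At M06-2X/def2-TZVP, the 4-pyridyl member has a barrier of 25.1 kcal/mol and the 3-methoxyphenyl member one of 26.7 kcal/mol: the two lie 1.6 kcal/mol apart, and the 4-pyridyl member has the lower barrier.

The 4-pyridyl member comes to a barrier of 24.2 kcal/mol at ωB97M-V/def2-TZVP, the 3-methoxyphenyl member to one of 25.8 kcal/mol; the 4-pyridyl member's is the lower by 1.6 kcal/mol.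

The 4-pyridyl member's barrier moves by -0.9 kcal/mol from M06-2X/def2-TZVP to ωB97M-V/def2-TZVP, the 3-methoxyphenyl member's by -0.9 kcal/mol: taken as the 3-methoxyphenyl member's barrier less the 4-pyridyl member's, the gap is +1.6 kcal/mol before the change and after, no move to the tenth.

Across 333 counted pairs of 229 reactions in this class, 0.9 kcal/mol is the median size of a barrier's move and 0.3 kcal/mol that of a gap's; eight of ten gaps move by 0.5 kcal/mol or less; where the gap is called at M06-2X/def2-TZVP, in 231 pairs, the order holds at ωB97M-V/def2-TZVP in 212, turns in none and is too close to call in 19; the count holds this pair too.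

For a further pair of this class, the gap at ωB97M-V/def2-TZVP is usually found within 0.5 kcal/mol of the gap at M06-2X/def2-TZVP; a single barrier is another matter: its median move, 0.9 kcal/mol, is at least twice the gap's, 0.3 kcal/mol; these numbers are on the change of level alone, not on how true either level is.

Worked on this pair: a move of 0.0 kcal/mol, within the 0.5 kcal/mol that eight of ten keep; the 4-pyridyl member has the lower barrier at M06-2X/def2-TZVP and at ωB97M-V/def2-TZVP alike: the order holds.

How often such an estimate holds was counted on some computed cases of the class; for further cases it may hold less often.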